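`COCc1cccc([C:6]#[N+:1][S-:9])c1.C[CH:7]=[CH2:5]>>COCc1cccc([C:6]2=[N:1][S:9][C@H:7](C)[CH2:5]2)c1`

`O=Cc1cccc([C:6]#[N+:1][S-:9])c1.C[CH:7]=[CH2:5]>>C[C@@H:7]1[S:9][N:1]=[C:6](c2cccc(C=O)c2)[CH2:5]1`

The two reactions shown share their class: either one, taken from left to right as drawn, is a 1,3-dipolar cycloaddition of a nitrile sulfide to an alkene.

The alkene and the reacting atoms are common to the two reactions. In the methoxymethyl member and in the formyl member alike, the left-hand side holds two molecules. One is the alkene, whose double bond joins C5, a methylene end, to C7, which carries a methyl group. The other is a nitrile sulfide on a benzene ring, with C6 triple-bonded to N1, N1 bonded to S9, a positive formal charge on N1 and a negative one on S9.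

The right-hand side of each reaction is one molecule with no formal charges, and it contains a five-membered ring of three carbons, one nitrogen and one sulfur. Two new bonds appear in that ring: C6-C5 forms and S9-C7 forms. C6-N1, triple on the left-hand side, is drawn double on the right-hand side, and C5-C7 drops to a single bond. No pair of bonded atoms is parted: each bond drawn on the left-hand side is present, in some order, on the right-hand side.

The one group changed from member to member stands on the benzene ring. In the methoxymethyl member it is a methylene carbon bearing a methoxy group; in the formyl member it is a carbon doubly bonded to oxygen and bearing one hydrogen. On each side of each reaction the group stands further off from the changing bonds, meta to the ring carbon bonded to C6.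

The level B3LYP-D3(BJ)/def2-SVP and electronic energy are common to the four reaction energies; structures are not part of the comparison: reactants and products are the gas-phase ones in both media; lower means more negative or less positive, and a lower member is named only where the two differ by more than 1.0 kcal/mol; one definition serves both members: right-hand side less left-hand side, taken between the separate, relaxed molecules of the two sides.

In the gas phase the methoxymethyl member shows a reaction energy of -45.3 kcal/mol, the formyl member one of -47.0 kcal/mol: the formyl member is lower in reaction energy by 1.7 kcal/mol.

The methoxymethyl member has a reaction energy of -44.2 kcal/mol in a conductor-like polarizable continuum model of acetonitrile, the formyl member one of -45.6 kcal/mol: a difference of 1.4 kcal/mol, and the formyl member lies lower.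

The difference, the formyl member's reaction energy less the methoxymethyl member's, is itself a reaction energy: that of a formal exchange, the formyl member's reaction run forwards and the methoxymethyl member's run backwards.

The methoxymethyl member's reaction energy shifts by +1.1 kcal/mol between the gas phase and the conductor-like model of acetonitrile; the formyl member's shifts by +1.4 kcal/mol: the difference goes from -1.7 kcal/mol to -1.4 kcal/mol, a change of 0.3 kcal/mol.

From 621 reactions of this class 1,131 pairs were formed and counted: the median shift of a reaction energy is 2.7 kcal/mol in size, the median change of a difference 0.8 kcal/mol; eight in ten differences change by 1.6 kcal/mol or less; for the 879 pairs that can be ranked in the gas phase, the ranking in the conductor-like model of acetonitrile is the same in 811, reversed in 2 and too close to call in 66; this pair is part of that count.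

On a further pair from this class, no correction is applied: the difference in the gas phase is taken over in the conductor-like model of acetonitrile, and eight times out of ten that misses by 1.6 kcal/mol or less; the ranking is kept in 811 of 879 ranked pairs; for a single reaction energy the median shift is 2.7 kcal/mol, two times the difference's 0.8 kcal/mol or more; whether the continuum model is right in itself, these counts do not say.

Held against that rule, this pair's difference changes by 0.3 kcal/mol, within the rule's 1.6 kcal/mol; in the gas phase as in the conductor-like model of acetonitrile, the lower reaction energy belongs to the formyl member.

How often such an estimate holds was counted on some computed cases of the class; for further cases it may hold less often.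

For steps of this kind the more reliable ωB97M-V/def2-TZVP puts the gas-phase reaction energy about 8 kcal/mol lower than B3LYP-D3(BJ)/def2-SVP does.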